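What barrier does this step have, and what margin do I keep on a further reaction of its class?

Let us begin with the groups at the reacting atoms, and read them off the reaction as drawn: `[BH3-:1][NH3+:5].C/[N:8]=[CH:7]/C1CC1>>[BH2:1][NH2:5].C[NH:8][CH2:7]C1CC1`. As drawn, from left to right, this step is a transfer of two hydrogens from an amine borane to an imine.

The amine borane, `[BH3-:1][NH3+:5]`, has two heavy atoms, boron B1 and nitrogen N5, bonded to each other. Boron carries three hydrogens and a formal negative charge; nitrogen carries three hydrogens and a formal positive charge. Every substituent on B1 and N5 is a hydrogen, and no carbon group stands on either atom. Two of these hydrogens move: call them H1 on B1 and H5 on N5. The remaining two hydrogens on each atom take no part in the bond changes.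

The imine, `C/[N:8]=[CH:7]/C1CC1`, has its double bond between N8 and C7, and it carries no formal charge. N8 carries a methyl group. C7 carries one hydrogen and a cyclopropyl group. That group is a ring of three carbon atoms, and none of its bonds stands among those that change.

Now the changes themselves. Two bonds form and two break. H5-N5 breaks and H5-N8 forms, so H5 ends on the imine nitrogen. B1-H1 breaks and H1-C7 forms, so H1 ends on the imine carbon. C7-N8 drops to a single bond. The two hydrogens come from bonded atoms of the amine borane, and they end on bonded atoms of the imine.

The imine has become the amine `C[NH:8][CH2:7]C1CC1`: N8 now bears the former H5, and C7 now bears two hydrogens, the former H1 among them. Its partner is now `[BH2:1][NH2:5]`, with two hydrogens on B1, two on N5, and no formal charge drawn on either atom.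

Both barriers count from the separated molecules, at B3LYP-D3(BJ)/def2-SVP, with geometries and harmonic frequencies of that level, as ideal gases at 298.15 K and 1 atm each; in this class two molecules meet at the saddle point. From electronic to Gibbs free energy a barrier adds three changes: zero-point energy, thermal enthalpy, and entropy times minus the temperature. This reaction's barrier: 6.5 kcal/mol in electronic energy, 15.7 kcal/mol in free energy; the correction is +9.2 kcal/mol. Two molecules become one unit at the saddle point, so free motion turns into vibration: the entropy term alone comes to +11.7 kcal/mol. Four in five of 51 counted reactions of the class show a correction from +9.1 kcal/mol to +11.7 kcal/mol, median +10.0 kcal/mol; here it lies inside that range. For a further reaction of the class: its electronic barrier plus 10.0 kcal/mol, margin 1.7 kcal/mol: enough in at least four of five counted reactions. For this reaction the sum is 16.5 kcal/mol, the computed barrier 15.7 kcal/mol: a gap of 0.8 kcal/mol, inside the margin. B3LYP-D3(BJ)/def2-SVP puts this step's electronic barrier too low: on the same geometries ωB97M-V/def2-TZVP gives 13.6 kcal/mol.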